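Look at the drawing before anything else: `c1c(ccc(c1)-[c:4]1[n:10][n:9][c:7](C)[n:3][n:5]1)C(=O)Nc1noc(C2=CCCNC2)n1.[CH:2]1=[CH:8]CC1>>n1c(onc1NC(=O)c1ccc(cc1)[C@:4]12[C@@H:8]3[C@H:2]([C@@:7](C)([N:9]=[N:10]2)[N:3]=[N:5]1)CC3)C1CNCCC=1`. On the left stands the substrate, with a six-membered ring that holds four nitrogens and two carbons. Inside that ring, C7 carries a methyl group and C4 carries a benzene ring, which bears an amide. Beside it stands the cyclobutene, with its double bond between C2 and C8. What changes on the right? C4-C8 and C7-C2 form, and C2-C8 turns into a single bond. N9-N10 and N5-N3 rise to double bonds, and the ring bonds at C4 and C7 drop to single bonds. As drawn, the step is a cycloaddition of an alkene to a tetrazine, as far as the bicycle that still holds nitrogen.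

What would you forecast from the drawing? The forecaster was shown the structures, the bonds that change, the method and the questions, but no number. The forecaster pictured an electron-poor tetrazine acting as the diene through C4 and C7. It assumed that the C2-C8 double bond would supply the electrons. The forecaster argued that the four-membered ring should raise the highest filled orbital of the cyclobutene. It thought the alkene carbons should also be easier to pyramidalise. The forecaster judged that the cyclobutene would be much less reactive than a cyclopropene. It assumed that contacts between the partners would be partly lost at the saddle point, and it reasoned that this would add to the barrier. The forecaster thought the methyl group would mildly deactivate the ring, and it thought the aryl group would mildly activate it.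

And the forming bonds? The forecaster reasoned that C4 and C7 differ and so expected slight unevenness. If the alkene bonded more closely at C7, negative charge should spread over the ring nitrogens and onto C4, where the aryl group could stabilise it. The aryl group would also stay conjugated for longer. The small methyl group should present less of an obstacle at C7. Hence the forecaster expected C7-C2 to be the shorter forming bond and C4-C8 the longer.

Now, how high does the barrier lie? The source of energies and coordinates is a neural network potential, OrbMol v2. The potential mimics ωB97M-V with def2-TZVPD. A small network taught on similar steps at the potential's target DFT level corrected both geometries and energies. Counting starts at the partners' complex, with gas-phase electronic energy. The calculation arrives at a 14.5 kcal/mol barrier, and the blind forecast of 16.0 kcal/mol for the barrier lies 1.5 kcal/mol over the calculated value. For the step as a whole, you read a reaction energy that comes to -23.4 kcal/mol from one end of the path to the other. The start is one located arrangement of the partners, in one conformer, which need not be the lowest.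

What do the bonds look like at the transition state? Charges and Wiberg bond orders are from GFN2-xTB. Take the new bonds: you see C4-C8 with a bond order of 0.27 at the saddle and C7-C2 with a bond order of 0.31. Between the alkene carbons stands C8-C2 with a bond order of 1.52. The ring around C4 has N10-C4 with a bond order of 1.24 and C4-N5 with a bond order of 1.23. Around C7 you find C7-N9 with a bond order of 1.23 and C7-N3 with a bond order of 1.23. The nitrogen pairs show N9-N10 with a bond order of 1.53 and N5-N3 with a bond order of 1.55.

And the distances? For scale, the new bonds stand at a C4-C8 distance of 1.55 Å at the end of the path and a C7-C2 distance of 1.54 Å in the path's last minimum. The saddle point holds a C7-C2 distance of 2.12 Å in the transition state, and the guess of 2.20 Å for C7-C2 is 0.08 Å longer than the calculated value. The other new bond comes with a C4-C8 length of 2.18 Å in the transition structure, and the forecast of 2.28 Å for C4-C8 is 0.10 Å longer than the calculated value.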